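In `COC(=O)[N-:2]/[N+:1](C)=[N:3]/C.C1C[CH:6]=[CH:5]O1>>COC(=O)[N:2]1[N:1](C)[N:3](C)[C@@H:5]2OCC[C@H:6]12` two bonds have to be made, N3-C5 and N2-C6. In the same step N3-N1 drops to a single bond, and C5-C6 drops to a single bond. Nothing has to come off: every atom of the two partners ends up in the product.

Take the three-nitrogen partner, `C/[N:3]=[N+:1](\C)[N-:2]C(=O)OC`. Its chain runs N2, N1, N3. N2 carries the methoxycarbonyl group and a formal negative charge. N1, in the middle, carries a methyl group and a formal positive charge. N3 carries the other methyl group and is drawn double-bonded to N1. The two formal charges cancel, so the molecule is neutral overall. The other partner, `[CH:6]1=[CH:5]OCC1`, is a dihydrofuran: a five-membered ring with one oxygen and one carbon-carbon double bond, C5-C6. C5 is attached to the ring oxygen, C6 to a ring methylene group, and each of them carries one hydrogen.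

Now put the two ends of the chain on the two ends of the double bond. As drawn, N3, the end with the methyl group, goes to C5, the carbon next to oxygen. N2, the end with the methoxycarbonyl group, goes to C6. The product, `COC(=O)[N:2]1[C@H:6]2CCO[C@H:5]2[N:3](C)[N:1]1C`, has a new five-membered ring of N2, N1, N3, C5 and C6, fused to the oxygen ring along C5-C6. C5 now holds both the ring oxygen and N3, and C6 holds N2 and the ring methylene group. All three nitrogens are drawn neutral, each with three single bonds, and C5 and C6 are both stereocentres. At the transition state the reacting atoms form a ring of five atoms, and the arrangement is exo.

How high is this step, and how far does that figure differ from one setting of the calculation to another?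

Each number in a solvent rests on single points at the gas-phase geometries, in electronic energy at B3LYP-D3(BJ)/def2-SVP, and is set against the gas phase; the barrier is counted from the complex of the two partners; up to 0.5 kcal/mol counts as about the same. For this addition the calculation gives a barrier of 15.5 kcal/mol in the gas phase. N1 stands in the middle of the three-nitrogen chain and takes part in neither of the new bonds. The conductor-like model raises the barrier by 1.4 kcal/mol in acetonitrile and raises it by 0.8 kcal/mol in toluene. SMD raises the barrier by 1.3 kcal/mol in acetonitrile and raises it by 0.2 kcal/mol in toluene: the second counts as about the same as in the gas phase. The methoxycarbonyl group on N2 and both methyl groups are carried through the step unchanged. For toluene SMD leaves the barrier 0.6 kcal/mol below the conductor-like model's, the larger of the two gaps between the models. By charge is meant the IAO charge. The labelled atoms are the three chain nitrogens N1, N2 and N3 and the two double-bond carbons C5 and C6 of the ring; at them N3-C5 and N2-C6 form while N3-N1 and C5-C6 drop to single bonds, with N1-N2 drawn single on both sides of the arrow. The labelled atoms bear 0.23 e less charge, whatever its sign, at the transition state than at the reactant end of the path. Of every 100 steps computed alike whose labelled atoms bear over 0.10 e less charge, signs aside, at the transition state, acetonitrile in the conductor-like model lowers the barrier in 31, leaves it about the same in 35 and raises it in 34: this step is one of the 34 with the higher barrier; in SMD acetonitrile raises this step's barrier.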